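`C[C@:4]12C[C@H](C3CC3)[C@H:5]([CH:7]=[N:9]1)[N:1]=[N:8]2>>C[C:4]1=[N:9][CH:7]=[CH:5][C@@H](C2CC2)C1.[N:1]#[N:8]`

`C[C@@:4]12C[C@@H](C(N)=O)[C@@H:5]([CH:7]=[N:9]1)[N:1]=[N:8]2>>C[C:4]1=[N:9][CH:7]=[CH:5][C@H](C(N)=O)C1.[N:1]#[N:8]`

The two reactions shown share their class: either one, taken from left to right as drawn, is a retro-Diels-Alder loss of dinitrogen from the bridged adduct of an azine and an alkene or allene.

In the cyclopropyl member and in the carbamoyl member alike, the left-hand side is one bicyclic molecule with two bridgehead carbons: C4, which bears a methyl group, and C5. Three two-atom bridges link them: N8 and N1, joined by a double bond; N9 and C7, joined by a double bond; and a methylene carbon on the side of C4 bonded to a ring carbon on the side of C5. The right-hand side of each reaction holds two molecules: a six-membered ring containing N9, and dinitrogen, made up of N1 and N8. The bonds C4-N8 and N1-C5 are gone on the right-hand side. C4-N9 rises to a double bond, C5-C7 rises to a double bond, C7-N9 drops to a single bond, and N8-N1 rises to a triple bond. The one changed group is a cyclopropyl ring in the cyclopropyl member and a carbamoyl group in the carbamoyl member. On the left-hand side it stands on the ring carbon next to C5, and the methylene carbon separates that ring carbon from C4. On the right-hand side the same carbon carries the group, next to C5 and separated from C4 by the same methylene carbon.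

Neither the kind of energy nor the medium changes: each number is an electronic reaction energy in the gas phase; for both members the reaction energy is taken between the separate, relaxed molecules of the two sides, right-hand side less left-hand side; a difference of 1.0 kcal/mol or less is too close to call; above that, the lower reaction energy is the more negative or less positive one; the structures of reactants and products were optimised once, at B3LYP-D3(BJ)/def2-SVP, and both levels use them.

For the reaction energy at B3LYP-D3(BJ)/def2-SVP the calculation returns -31.5 kcal/mol for the cyclopropyl member and -33.5 kcal/mol for the carbamoyl member; the difference comes to 2.0 kcal/mol, and the lower value belongs to the carbamoyl member.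

The cyclopropyl member's reaction energy at ωB97M-V/def2-TZVP amounts to -34.1 kcal/mol, the carbamoyl member's to -36.2 kcal/mol: a difference of 2.1 kcal/mol, and the carbamoyl member lies lower.

The difference, the carbamoyl member's reaction energy less the cyclopropyl member's, is itself a reaction energy: that of a formal exchange, the carbamoyl member's reaction run forwards and the cyclopropyl member's run backwards.

The shifts from B3LYP-D3(BJ)/def2-SVP to ωB97M-V/def2-TZVP are -2.6 kcal/mol (the cyclopropyl member) and -2.7 kcal/mol (the carbamoyl member); that takes the difference from -2.0 kcal/mol to -2.1 kcal/mol: a change of 0.1 kcal/mol.

The count for this class covers 416 pairs built from 385 reactions: the median sizes are 3.1 kcal/mol for the shift of a reaction energy and 0.2 kcal/mol for the change of a difference; in eight pairs out of ten the change stays at 0.5 kcal/mol or less; 191 pairs can be ranked at B3LYP-D3(BJ)/def2-SVP, and at ωB97M-V/def2-TZVP the ranking is unchanged in 168, reversed in none and lost, as too close, in 23; this pair was itself counted for the class.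

If a further pair from the class is to be judged, estimate the difference at ωB97M-V/def2-TZVP by the one at B3LYP-D3(BJ)/def2-SVP; eight times out of ten the two lie within 0.5 kcal/mol; the lower member stays the lower in 168 of 191 pairs that can be ranked; for a single reaction energy the median shift is 3.1 kcal/mol: at least twice a difference's 0.2 kcal/mol; the accuracy of either level is not what these counts test.

The rule, applied to this pair, misses by 0.1 kcal/mol, within the 0.5 kcal/mol allowed; the carbamoyl member stays the lower member, at B3LYP-D3(BJ)/def2-SVP and at ωB97M-V/def2-TZVP.

How often such an estimate holds was counted on some computed cases of the class; for further cases it may hold less often.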